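The bonds that have to be made and broken, named by their atom labels, are what you read off this drawing: `C/[N+:7]([CH2-:5])=[CH:4]/c1ccccc1.CC(=O)[C:1]#[CH:6]>>CC(=O)[C:1]1=[CH:6][CH2:5][N:7](C)[C@H:4]1c1ccccc1`. The step drawn here, read from left to right, is a 1,3-dipolar cycloaddition of an azomethine ylide to an alkyne.

What are the two molecules? Take the ylide, with its chain of three atoms: C4, N7 and C5. N7 carries the formal positive charge and a methyl group, and it is joined to C4 by a double bond and to C5 by a single bond. C5 is a methylene end with the formal negative charge. C4 bears one hydrogen and a phenyl group. Now the alkyne partner. Its triple bond runs between C1 and C6. C6 bears one hydrogen, and C1 bears an acetyl group, whose carbonyl carbon and oxygen take no part in the bond changes as drawn.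

Which atoms meet? Each carbon end of the ylide meets one alkyne carbon. C4-C1 forms, and C5-C6 forms: two new carbon-carbon bonds. What happens to the multiple bonds? C4-N7 drops to a single bond, and C1-C6 drops to a double bond.

What is new in the product? A ring of five atoms: C1, C6, C5, N7 and C4, with one double bond in it, between C1 and C6. N7 now carries its methyl group and no formal charge, C5 bears two hydrogens, and C4 bears its hydrogen and phenyl group as a stereocentre, as drawn.

Electronic energies in the gas phase, barriers from the complex of the two partners; both levels on geometries from B3LYP-D3(BJ)/def2-SVP. The two molecules first bind to a complex that lies 10.2 kcal/mol below them at M06-2X/def2-TZVP; the saddle point lies above that complex and 6.7 kcal/mol below the separated molecules: hence the barriers here count from the complex. Between M06-2X/def2-TZVP and ωB97M-V/def2-TZVP this step's barrier moves by -0.1 kcal/mol: from 3.5 kcal/mol to 3.4 kcal/mol. Over 137 steps of the class, computed alike, that change has a median of -0.5 kcal/mol; its middle eight tenths run from -0.9 kcal/mol to -0.2 kcal/mol: this step lies over the upper end of that span. A next step of this class computed alike: its barrier at M06-2X/def2-TZVP plus the class's median, give or take 0.4 kcal/mol, is what to expect at ωB97M-V/def2-TZVP: it held in eight of ten or more of these steps. This step's own sum, 3.0 kcal/mol, misses its barrier at ωB97M-V/def2-TZVP by 0.4 kcal/mol: within the allowance; the allowance is the longer of the span's two sides, so a step beyond the span's nearer end can still lie within the allowance; without the median added the miss is 0.1 kcal/mol; this step is itself among the 137 steps counted.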